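The bonds to be made and broken, named by atom label, can be read from the labelled reaction: `Cl[c:8]1o[cH:5][cH:7][cH:4]1.COC(=O)[C:9](Br)=[CH2:6]>>COC(=O)[C@:9]1(Br)[C@@:8]2(Cl)O[C@H:5]([CH:7]=[CH:4]2)[CH2:6]1`. As drawn, from left to right, this step is a Diels-Alder reaction. The two bonds to be made are C8-C9 and C5-C6. No bond breaks outright; the other four changes are changes of bond order.

The diene is `Cl[c:8]1[cH:4][cH:7][cH:5]o1`, a furan. Its five-membered ring runs from C8 through C4, C7 and C5 to the ring oxygen and back to C8. C8 carries the chlorine, while C4, C7 and C5 each carry one hydrogen. The reacting unit of this ring is the carbon chain C8, C4, C7, C5, with C8 and C5 as its two ends, both bonded to the ring oxygen. The other molecule, `[CH2:6]=[C:9](Br)C(=O)OC`, is an alkene with its double bond between C9 and C6. C9 bears bromine and the methyl ester group, and C6 is a methylene end.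

C8-C9 forms between the chlorine-bearing carbon and the carbon bearing bromine and the ester group. C5-C6 forms between the hydrogen-bearing end of the diene and the methylene end. C4-C7 rises to a double bond, while C8-C4, C7-C5 and C9-C6 each drop to a single bond. At the saddle point the reacting atoms form a ring of six atoms, and the transition state is endo, with the ester carbonyl group s-cis to the C9-C6 double bond.

The product, `COC(=O)[C@@:9]1(Br)[CH2:6][C@H:5]2[CH:7]=[CH:4][C@:8]1(Cl)O2`, contains a new six-membered carbon ring, bridged by the oxygen between C8 and C5. In it C8 bears chlorine and oxygen, C9 bears bromine and the ester group, C6 is a methylene link to C5, and C4 and C7 share the one remaining carbon-carbon double bond.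

The geometries come from B3LYP-D3(BJ)/def2-SVP; the barriers, electronic energies in the gas phase, count from the separated molecules. 0.0 kcal/mol: by so much this step's barrier moves from M06-2X/def2-TZVP, 17.7 kcal/mol, to ωB97M-V/def2-TZVP, 17.7 kcal/mol. For that change the class's median is +0.7 kcal/mol over 3,831 steps computed alike; eight of ten lie between -0.2 kcal/mol and +1.2 kcal/mol; this step lies inside that span. Add the class's median to a barrier at M06-2X/def2-TZVP: in eight of ten or more of these steps the sum lay within 0.9 kcal/mol of the barrier at ωB97M-V/def2-TZVP; on a next step of the class allow for as much. Held against this step: the sum, 18.4 kcal/mol, lies 0.7 kcal/mol from the barrier at ωB97M-V/def2-TZVP, 17.7 kcal/mol: inside the allowance.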